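Student: How high is the barrier when these two molecules close a ring, and what does the transition state look like?

Tutor: Let me begin with what a forecaster thought on seeing nothing but the drawings. The forecaster pictured one event in which a three-atom unit adds across a carbon-carbon double bond. It reasoned that the carbon end of that unit should be hungry for electrons, since it carries the trifluoromethyl group. The forecaster judged that the alkene carbon without oxygen would be the better donor of the two. In the pairing asked about, the forecaster argued, that carbon meets nitrogen, so the best pairing would go unused and the climb should cost somewhat more for it. The forecaster also thought the oxygen-bearing carbon would be awkward to approach. Against that, the forecaster assumed both molecules to be reactive and expected the barrier to stay small for a reaction between two molecules. On the lengths, the forecaster reasoned that the carbon end of the three-atom unit would usually bond sooner, but that its awkward target should stretch that contact. It therefore expected two forming bonds of nearly equal length, with the one to nitrogen a touch longer. The forecaster inferred that a ring closure releasing energy with such long contacts should have an early transition state.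

Now to the structures themselves. To fix the names, partner A is `C[N-:9][N+:8]#[C:3]C(F)(F)F`, which bears C3, N8 and N9, and partner B is `CC(=O)O[C:2]1=[CH:7]CCC1`, which bears C2 and C7. As drawn, C3 carries the trifluoromethyl group and N9 a methyl group. C2 bears the acetate oxygen and sits in a five-membered carbon ring next to C7, which has one hydrogen. C3-C2 forms and N9-C7 forms, so a second five-membered ring arises, sharing C2 and C7 with the carbocycle.

How close do the atoms stand at the saddle point? On the carbon side the optimised geometry has a C3-C2 distance of 2.34 Å at the transition state. The forecast of 2.30 Å for C3-C2 is 0.04 Å shorter than the calculated value and counts as a hit. On the nitrogen side the structure shows an N9-C7 distance of 2.41 Å. For that contact, the forecast of 2.40 Å for N9-C7 is 0.01 Å shorter than the calculated value and counts as a hit.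

Lengths alone do not tell how much bonding exists, and for that we need bond orders; charges are IAO charges and bond orders are Wiberg bond orders in the IAO basis, at B3LYP-D3(BJ)/def2-SVP. By that measure, C3-C2 has made 23% of its change in bond order at the transition state, and N9-C7 has made 21% of its change in bond order. The vibrational analysis finds a single imaginary frequency of 333i cm-1. Regarding the position of the saddle point on the path, the blind forecast that the transition state would be early holds: the saddle point is early.

That leaves your question about the height. A word on conventions: what follows is electronic energy at B3LYP-D3(BJ)/def2-TZVP on geometries from B3LYP-D3(BJ)/def2-SVP in the gas phase wherever nothing else is named, with each barrier counted from the separated molecules. The product side comes out with a reaction energy of -64.5 kcal/mol in electronic energy between the separate, relaxed molecules of the two sides at B3LYP-D3(BJ)/def2-TZVP//B3LYP-D3(BJ)/def2-SVP in the gas phase. For the climb the calculation gives a barrier of 4.1 kcal/mol in electronic energy above the separated molecules at B3LYP-D3(BJ)/def2-TZVP//B3LYP-D3(BJ)/def2-SVP in the gas phase. The blind forecast of 13.0 kcal/mol for the barrier in electronic energy above the separated molecules at B3LYP-D3(BJ)/def2-TZVP//B3LYP-D3(BJ)/def2-SVP in the gas phase lies 8.9 kcal/mol over the calculated value. This step's reaction energy is better taken from ωB97M-V/def2-TZVP, which on the same geometries gives -77.9 kcal/mol.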